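Start with what the drawings show. The furan `Br[c:9]1[cH:7][cH:1]o[cH:3]1` carries bromine on C9, next to the ring carbon C3; C1 and C3 each sit beside the ring oxygen, and C7 bears only hydrogen. The alkene partner `[CH2:2]=[C:6](C)C=O` has a methyl group and an aldehyde group on C6, while C2 is a bare methylene end. With labels the step is `Br[c:9]1[cH:7][cH:1]o[cH:3]1.C[C:6](C=O)=[CH2:2]>>C[C@@:6]1(C=O)[C@@H:3]2O[C@@H:1]([CH:7]=[C:9]2Br)[CH2:2]1`.

Which bonds must change? C1-C2 forms and C3-C6 forms. C7-C9 rises to a double bond, and C1-C7, C3-C9 and C2-C6 drop to single bonds. The product `C[C@:6]1(C=O)[CH2:2][C@@H:1]2[CH:7]=[C:9](Br)[C@H:3]1O2` holds an oxygen bridge between C1 and C3, with bromine still on C9 and with methyl and aldehyde both on C6, now bonded to C3. At the saddle point the reacting atoms form a ring of six atoms, in the exo arrangement with the aldehyde carbonyl group s-cis to the reacting C2-C6 double bond.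

What has to be fixed before any energy can be quoted? A convention: what follows is electronic energy at B3LYP-D3(BJ)/def2-SVP in the gas phase wherever nothing else is named, with each barrier counted from the separated molecules. That is also the level at which the saddle point and the minima on both sides were optimised; every other level is a single point on those geometries.

How high is the barrier, and how does the number depend on the level named beside it? As computed, on the geometries optimised at B3LYP-D3(BJ)/def2-SVP, the saddle point's and those of the minima on both sides, the barrier in electronic energy above the separated molecules in the gas phase comes to 16.2 kcal/mol at B3LYP-D3(BJ)/def2-SVP, 25.8 kcal/mol at B3LYP/def2-SVP and 15.6 kcal/mol at PBE0-D3(BJ)/def2-TZVP.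

What about the energy of the whole step? At the geometry's own level the calculation finds a reaction energy of -8.5 kcal/mol in electronic energy between the separate, relaxed molecules of the two sides at B3LYP-D3(BJ)/def2-SVP in the gas phase. With the dispersion term left out there is a reaction energy of 0.9 kcal/mol in electronic energy between the separate, relaxed molecules of the two sides at B3LYP/def2-SVP//B3LYP-D3(BJ)/def2-SVP in the gas phase. The third level yields a reaction energy of -13.8 kcal/mol in electronic energy between the separate, relaxed molecules of the two sides at PBE0-D3(BJ)/def2-TZVP//B3LYP-D3(BJ)/def2-SVP in the gas phase.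

What does the dispersion term do to the barrier? Here at B3LYP-D3(BJ)/def2-SVP, in electronic energy, the D3(BJ) dispersion term lowers the barrier, counted from the separated molecules, by 9.7 kcal/mol. And the change of level as a whole? For this saddle point, in electronic energy in the gas phase, the change from B3LYP-D3(BJ)/def2-SVP to PBE0-D3(BJ)/def2-TZVP//B3LYP-D3(BJ)/def2-SVP moves the barrier, counted from the separated molecules, by 0.6 kcal/mol, which counts as about the same.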